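`CC[C:6]#[N+:9][CH2-:1].CCC(=O)/[CH:4]=[CH:2]\C`

Two bonds have to be made, C6-C4 and C1-C2; the drawing marks none for breaking. The reaction as drawn is `CC[C:6]#[N+:9][CH2-:1].CCC(=O)/[CH:4]=[CH:2]\C>>CCC(=O)[C@H:4]1[C:6](CC)=[N:9][CH2:1][C@H:2]1C`.

As drawn, from left to right, this step is a 1,3-dipolar cycloaddition of a nitrile ylide to an alkene.

Start with the first partner, `CC[C:6]#[N+:9][CH2-:1]`. C6 carries an ethyl group and is joined to N9 by a triple bond. N9 bears the formal positive charge, and its other neighbour, the methylene carbon C1, bears the formal negative charge. So the two ends of this three-atom chain are C6 and C1.

The second partner, `CCC(=O)/[CH:4]=[CH:2]\C`, has its double bond between C4 and C2. C4 carries the carbonyl group with its ethyl group, and C2 carries a methyl group; these two substituents stand cis on the double bond as drawn.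

C6 has to reach C4, and C1 has to reach C2. The product `CCC(=O)[C@H:4]1[C:6](CC)=[N:9][CH2:1][C@H:2]1C` holds a five-membered ring. That ring runs through C4, C6, N9, C1 and C2. C4-C2 drops to a single bond, and C6 ends up doubly bonded to N9.

With the structures read, the path can be followed. What follows is electronic energy at B3LYP-D3(BJ)/def2-SVP in the gas phase, with each barrier counted from the complex of the two partners, wherever nothing else is named. The bond orders are of Wiberg's kind, in the IAO basis.

Take the pairs C6 and C4, C1 and C2: how far apart do they stand, and at what energy?

2% of the way along the stretch of the path in which the bonds change, the electronic energy at B3LYP-D3(BJ)/def2-SVP in the gas phase lies 3.4 kcal/mol above the complex of the two partners; C6-C4 measures 2.81 Å (bond order 0.04), C1-C2 measures 2.94 Å (0.06).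

Where does the transition state lie?

The transition state comes at 35% of the stretch of the path in which the bonds change. The path runs in one stage. The transition state is s-cis, with the oxygen of the carbonyl group on C4 on the same side of its bond to C4 as the double bond C4-C2.

How high is the transition state?

The calculation gives a 6.4 kcal/mol barrier in electronic energy above the complex of the two partners at B3LYP-D3(BJ)/def2-SVP in the gas phase. Right beside it stands a 7.5 kcal/mol barrier in electronic energy above the complex of the two partners at ωB97M-V/def2-TZVP//B3LYP-D3(BJ)/def2-SVP in the gas phase.

Is the transition state early or late?

Early or late is judged here by the bond orders: on average the two forming bonds have come 22% of their way at the transition state (early under 40%, late over 60%), which makes it early; the place on the way, in per cent of the stretch, is a second measure.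

Beyond the transition state, how do C6-C4 and C1-C2 stand?

74% of the way along the stretch of the path in which the bonds change, the electronic energy at B3LYP-D3(BJ)/def2-SVP in the gas phase lies 21.6 kcal/mol below the complex of the two partners; C6-C4 measures 2.13 Å (bond order 0.62), C1-C2 measures 1.67 Å (0.90).

At 74% of that stretch the path is not yet at its end: the energy there lies 38.6 kcal/mol above the minimum at the product end of the path. The step has a reaction energy of -60.2 kcal/mol in electronic energy between the minima at the two ends of the path at B3LYP-D3(BJ)/def2-SVP in the gas phase. On the same geometries the more reliable ωB97M-V/def2-TZVP gives this step a reaction energy of -69.9 kcal/mol.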